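`N#CC[N:8]=[N+:3]=[N-:7].CC(=O)N[C:9](C)=[CH2:2]`

The ring in which the bonds change has five atoms: N8, N3 and N7 from one molecule, C9 and C2 from the other. The three nitrogens belong to cyanomethyl azide, `N#CCN=[N+]=[N-]`, drawn with labels as `N#CC[N:8]=[N+:3]=[N-:7]`. They form an unbranched chain. N8 is the nitrogen that carries the substituent, N3 stands in the middle with a formal positive charge, and N7 is the free end with a formal negative charge. The substituent on N8 is a cyanomethyl group, a methylene carbon that bears the cyano group.

The two carbons belong to `C=C(C)NC(C)=O`, drawn with labels as `CC(=O)N[C:9](C)=[CH2:2]`, an acetamide whose nitrogen is attached to a carbon of a carbon-carbon double bond. That carbon is C9, and it also bears a methyl group. C2 is the methylene end of the double bond and carries hydrogens alone. Both substituents of the double bond therefore stand on C9, and C2 has none.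

The whole change is drawn as `N#CC[N:8]=[N+:3]=[N-:7].CC(=O)N[C:9](C)=[CH2:2]>>CC(=O)N[C@@:9]1(C)[N:8](CC#N)[N:3]=[N:7][CH2:2]1`. N8-C9 forms and N7-C2 forms, N8-N3 drops to a single bond, and C9-C2 drops to a single bond. The two molecules become one, `CC(=O)N[C@:9]1(C)[CH2:2][N:7]=[N:3][N:8]1CC#N`, a neutral triazoline with no formal charges left on its nitrogens. Going round its ring, N8 is bonded to C9 and N3, a double bond joins N3 and N7, and C2 is the ring methylene between N7 and C9. The cyanomethyl group stays on N8, now a ring nitrogen. The methyl and acetamido groups both stay on C9, which is drawn as a stereocentre in the product.

As drawn, this reaction is a 1,3-dipolar cycloaddition of an azide to an alkene; a card of that class is counted over 47 such reactions that we have computed ourselves, each with a path that joins its two ends; all of them are computed here along the path that bonds the substituted carbon of the alkene to the substituted nitrogen of the azide, and pair an azide with a 1,1-disubstituted alkene. At ωB97M-V/def2-TZVP//B3LYP-D3(BJ)/def2-SVP in the gas phase, all energies are electronic; a barrier counts from the separated molecules. The card's median barrier is 18.1 kcal/mol, and eight of ten of its barriers lie between 16.1 kcal/mol and 21.1 kcal/mol. With each member left out in turn, the median of the others misses its barrier by 2.1 kcal/mol on the mean and comes within two kcal/mol for 57% of them. Left out in its turn, this reaction is given 18.3 kcal/mol. The calculation gives a barrier of 13.7 kcal/mol. That lies under the lower end of the span of the card's middle eight tenths. The estimate came out 4.6 kcal/mol too high, a miss larger than the card's mean error of 2.1 kcal/mol. At the saddle point, for N8-C9 eight of ten of the card's reactions have 2.15 Å to 2.27 Å, the card estimates 2.20 Å, and the calculation gives 2.29 Å; for N7-C2 eight of ten of the card's reactions have 1.99 Å to 2.12 Å, the card estimates 2.06 Å, and the calculation gives 2.05 Å. By how far its bonds have changed, this is an early transition state.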